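Let us start with what the forecaster has on the board and what it lacks. It has the two drawn structures, `CC12CN1N=N2` and `CC1=NN=NC1`, the list of bonds that change, and the method. It has no energy, no length, no bond order from the calculation.

We read the drawing ourselves. In `C[C:2]12C[N:4]1[N:7]=[N:6]2` the atoms C2 and N4 are joined, and that bond belongs to two rings at once: a three-membered ring made of C2, the methylene carbon and N4, and a four-membered ring made of C2, N4, N7 and N6. C2 also carries the methyl group. In the product the bicycle has become a single five-membered ring. C2-N4 breaks. C2-N6 rises to a double bond, N7-N6 drops to a single bond, and N7-N4 rises to a double bond.

Now the reasoning from the structures alone. The forecaster reasoned that a bond shared by two such small rings is weakened from the start. It thought that the electrons of the breaking bond would be drawn directly into the neighbouring nitrogen pi system, with the lone pairs on N4 and N6 assisting. The methyl group was thought to give weak support to whatever character develops at C2 as the bond stretches. The forecaster judged the product to be very much the more stable side. From a pre-weakened bond and a strongly energy-releasing step it expected a saddle point reached after only limited stretching of the breaking bond. The barrier should then be low, and the forecaster pictured it as the cost of distorting the rigid bicycle toward planarity. The transition state would accordingly be early.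

We turn to the calculated path, geometry before energy. The optimised structures have C2-N4 measuring 1.49 Å at the reactant end of the path and C2-N4 measuring 1.99 Å at the transition state. On that length, the forecast of 1.95 Å for C2-N4 is 0.04 Å shorter than the calculated value and counts as a hit. The saddle point carries a single imaginary frequency of 862i cm-1, and along the path the bonds change in one stage.

How high is the climb? One convention before we write an energy on the board: unless something else is named, an energy here is an electronic energy at B3LYP-D3(BJ)/def2-SVP in the gas phase, and a barrier is counted from the minimum at the reactant end of the path. For the opening of the bicycle we obtain a 27.4 kcal/mol barrier in electronic energy above the minimum at the reactant end of the path at B3LYP-D3(BJ)/def2-SVP in the gas phase. The blind forecast of 12.0 kcal/mol for the barrier in electronic energy above the minimum at the reactant end of the path at B3LYP-D3(BJ)/def2-SVP in the gas phase lies 15.4 kcal/mol under the calculated value. The other end of the path brings a reaction energy of -51.3 kcal/mol in electronic energy between the minima at the two ends of the path at B3LYP-D3(BJ)/def2-SVP in the gas phase.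

Where along the path does the saddle point sit? For this we need electronic measures, and the charges are IAO charges and the bond orders are of Wiberg's kind, in the IAO basis. The breaking bond appears as C2-N4 with a bond order of 0.41 at the transition state, and C2-N4 has covered 61% of the way to its product bond order. Around the ring we find C2-N6 with a bond order of 1.03, N7-N6 with a bond order of 1.58 and N7-N4 with a bond order of 1.36. At the two ends of the breaking bond, the carbon carries 0.19 e on C2 at the reactant end of the path and 0.33 e on C2 at the transition state. The nitrogen carries -0.23 e on N4 at the reactant end of the path and -0.31 e on N4 at the transition state. As for the position, the blind forecast that the transition state would be early does not hold: the saddle point is late.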